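Let us start with what is drawn. The reactant is `[H]/N=[C:1](/C)[CH:4](N)[C:7](=[O:8])[N:6]=[CH2:5]`. C1 is an imine carbon that carries a methyl group and an imine nitrogen with one hydrogen. It is bonded to C4, which bears an amino group and one hydrogen. C4 is bonded in turn to the carbonyl carbon C7, with O8 on it, and C7 is bonded to N6, which is doubly bonded to the methylene carbon C5. The product is `[H]/N=[C:1](/C)[N+:6](/[C:7]([O-:8])=[CH:4]/N)=[CH2:5]`. The imine carbon now sits on nitrogen: C1-N6 forms and C4-C1 breaks. In the drawing N6 has a formal positive charge and O8 a formal negative one. What was the single bond C4-C7 rises to a double bond, and C7-O8 drops to a single bond.

What would one say with only these drawings in hand? The forecaster pictured C1 bridging C4 and N6 in one transition state. It reasoned that full separation of the two fragments would cost too much, so no intermediate was expected and the path should run in one stage. The forecaster argued that the charge-separated product would lie high without a medium around it. It also thought that a shift of this kind through a small cyclic arrangement should be costly, so a high barrier was expected. From the high-lying product the forecaster inferred that the transition state should be late. It expected C4-C1 to stretch before C1-N6 is established.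

Now we walk along the computed path. Two conventions come with us: barriers are counted from the minimum at the reactant end of the path; unless something else is named they are given in electronic energy, in the gas phase, at B3LYP-D3(BJ)/def2-SVP, and charges are IAO charges and bond orders are Wiberg bond orders in the IAO basis.

We stop in the middle of the stretch and look at C1 between its old partner and its new one: at 50% of the stretch of the path in which the bonds change the electronic energy at B3LYP-D3(BJ)/def2-SVP in the gas phase is 46.8 kcal/mol above the minimum at the reactant end of the path, with C1-N6 at 2.09 Å (bond order 0.21), C4-C1 at 2.27 Å (0.35). The two contacts of C1 are both there to read.

Where is the top? In the calculation, the transition state lies at 62% of the stretch of the path in which the bonds change. The climb to that point appears as a barrier in electronic energy above the minimum at the reactant end of the path at B3LYP-D3(BJ)/def2-SVP in the gas phase that comes to 50.0 kcal/mol. On the same geometries, the second method yields a barrier in electronic energy above the minimum at the reactant end of the path at ωB97M-V/def2-TZVP//B3LYP-D3(BJ)/def2-SVP in the gas phase that comes to 62.2 kcal/mol. As to the height, the blind forecast of 45.0 kcal/mol for the barrier in electronic energy above the minimum at the reactant end of the path at B3LYP-D3(BJ)/def2-SVP in the gas phase came out 5.0 kcal/mol too low.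

What about the sequence of the two bonds at C1? C4-C1 is half changed at 38% of the stretch of the path in which the bonds change, and C1-N6 is half changed at 64% of that stretch. The blind forecast that C4-C1 would change before C1-N6 along the path holds: along the path C4-C1 changes before C1-N6. For the place of the saddle point, the forecast that the transition state would be late holds: judged by how far the bond changes have come, the transition state is late.

Next we go to the product end and look at the same two distances again, and at the energy that remains there: at 99% of the stretch of the path in which the bonds change the electronic energy at B3LYP-D3(BJ)/def2-SVP in the gas phase is 34.5 kcal/mol above the minimum at the reactant end of the path, with C1-N6 at 1.48 Å (bond order 0.89), C4-C1 at 2.57 Å (0.04).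

One question is left, the shape of the whole profile between the two ends. On that point, the blind forecast that the path would run in one stage holds: the path has a single stage.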